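On seeing `CO[c:7]1[cH:1][cH:2]oc(=O)[cH:3]1.C[C:6]#[C:4]C>>CO[C:7]1=[CH:1][C@H:2]2OC(=O)[C@@H:3]1[C:6](C)=[C:4]2C`, the forecaster thought of the pyrone ring as a four-carbon diene and of the alkyne as the two-carbon piece. The step drawn here, read from left to right, is a Diels-Alder reaction of a 2-pyrone with an alkyne. Partner A is `CO[c:7]1[cH:1][cH:2]oc(=O)[cH:3]1`, which bears C1, C2, C3 and C7, and partner B is `C[C:6]#[C:4]C`, which bears C4 and C6.

Walk around the ring of partner A from the methoxy group. That group sits on C7, and C7 is bonded to C1 and to C3. C1 is bonded to C2, and C2 carries the ring oxygen. C3 is bonded to the carbonyl carbon of the lactone, and that carbonyl carbon closes the six-membered ring through the same oxygen. Partner B has a triple bond between C6 and C4, and each of these two carbons bears a methyl group. Two bonds form, C3-C6 and C2-C4. In the drawn product, C2 and C3 are the bridgeheads of a bicyclic lactone, while C7-C1 and C6-C4 are both drawn as double bonds.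

The forecaster reasoned that the lactone ring would carry some delocalization and that the step would have to pay for partly disturbing it. It reasoned that partner A would be electron-rich and partner B unactivated, so the electronic match would be poor. The forecaster concluded that both costs would weigh on the barrier. It thought the methoxy group would push electron density toward C3. The forecaster judged C3 to be pulled two ways by the methoxy group and the neighbouring carbonyl. It reasoned that a symmetric alkyne and a ring without strong polarization at its ends should give two bonds of nearly equal length, though it was probably mistaken about this ring, whose ends differ markedly in electron density. It expected C3-C6 to be slightly the shorter one, since it mistook C3 for the more electron-deficient end, which in this pyrone is C2. The forecaster pictured a transition state midway between reactant and product, and it called that position central.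

Now to the calculation. The path runs in one stage, and the transition state on that path has a single imaginary frequency of 485i cm-1.

Take the bond at the carbonyl side of the ring. In the product the calculation has a C3-C6 distance of 1.54 Å at the product end of the path, and the optimised saddle structure has a C3-C6 distance of 2.33 Å at the transition state. The forecast of 2.18 Å for C3-C6 was 0.15 Å too short, which counts as a hit.

Now the bond at the ring-oxygen side. The product structure has a C2-C4 distance of 1.53 Å at the product end of the path, with a C2-C4 distance of 2.14 Å at the transition state on the way there. The forecast of 2.28 Å for C2-C4 was 0.14 Å too long, which counts as a hit.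

Laid side by side, C3-C6 at the transition state, 2.33 Å, is longer than C2-C4, 2.14 Å. The blind forecast that C3-C6 would be the shorter one does not hold. Next comes the motion over the top of the pass. C3-C6 makes up 40% of the stretching of the two forming bonds in the imaginary mode, and C2-C4 makes up 60% of the stretching of the two forming bonds in the imaginary mode.

Lengths give one view of the saddle structure, and bonding gives another. The bond orders are of Wiberg's kind, in the IAO basis and the charges are IAO charges, at B3LYP-D3(BJ)/def2-SVP. The two new bonds show C3-C6 with a bond order of 0.29 at the transition state and C2-C4 with a bond order of 0.37. Inside the ring of partner A the calculation has C7-C1 with a bond order of 1.37, C3-C7 with a bond order of 1.32 and C1-C2 with a bond order of 1.36. The two alkyne carbons of partner B show C6-C4 with a bond order of 2.37.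

How far have the new bonds come? C3-C6 stands at 30% of its change in bond order, and C2-C4 stands at 38% of its change in bond order. The two forming bonds have made 34% of their change in bond order on average. The blind forecast that the transition state would be central does not hold: the transition state is early.

What about the frontier orbitals of the two molecules? Partner A has the HOMO of partner A at -6.3 eV at B3LYP-D3(BJ)/def2-SVP and the LUMO of partner A at -1.5 eV at B3LYP-D3(BJ)/def2-SVP. Partner B has the HOMO of partner B at -6.8 eV at B3LYP-D3(BJ)/def2-SVP and the LUMO of partner B at 1.5 eV at B3LYP-D3(BJ)/def2-SVP. Crossing the two pairs, the gap from the HOMO of partner A to the LUMO of partner B at B3LYP-D3(BJ)/def2-SVP, 7.9 eV, is larger than the gap from the HOMO of partner B to the LUMO of partner A at B3LYP-D3(BJ)/def2-SVP, 5.2 eV.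

Now to the energies: what follows is enthalpy at ωB97M-V/def2-TZVP on geometries from B3LYP-D3(BJ)/def2-SVP in the gas phase wherever nothing else is named, with each barrier counted from the complex of the two partners. For the whole step the calculation has a -31.4 kcal/mol reaction energy in enthalpy between the minima at the two ends of the path at ωB97M-V/def2-TZVP//B3LYP-D3(BJ)/def2-SVP in the gas phase.

The climb can be split into parts. Getting partner A into its reacting shape comes with an electronic distortion energy of partner A of 24.1 kcal/mol at B3LYP-D3(BJ)/def2-SVP in the gas phase. The same job on partner B comes with an electronic distortion energy of partner B of 16.5 kcal/mol at B3LYP-D3(BJ)/def2-SVP in the gas phase. Once both are bent into shape, the pair has an electronic interaction energy of -15.6 kcal/mol between the two distorted partners at the transition state at B3LYP-D3(BJ)/def2-SVP in the gas phase. The 24.1 kcal/mol of electronic energy to distort partner A, the 16.5 kcal/mol of electronic energy to distort partner B and the electronic interaction energy of -15.6 kcal/mol between them add up to the barrier of 25.0 kcal/mol in electronic energy above the separated molecules at B3LYP-D3(BJ)/def2-SVP in the gas phase.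

Last comes the barrier for the step itself, a barrier in enthalpy above the complex of the two partners at ωB97M-V/def2-TZVP//B3LYP-D3(BJ)/def2-SVP in the gas phase that comes to 29.7 kcal/mol. The blind forecast of 32.0 kcal/mol for the barrier in enthalpy above the complex of the two partners at ωB97M-V/def2-TZVP//B3LYP-D3(BJ)/def2-SVP in the gas phase was 2.3 kcal/mol too high.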